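Start with the drawing: `CC(C)[C:7]1=[CH:6][C@H:5](C)[O:8][C:2](=O)[CH2:3]1>>CC(C)[C:7](/[CH:6]=[CH:5]/C)=[CH2:3].O=[C:2]=[O:8]`. On the left stands a lactone with a six-membered ring, `CC(C)[C:7]1=[CH:6][C@H:5](C)[O:8][C:2](=O)[CH2:3]1`. C7 carries the isopropyl group and is double-bonded to C6, which carries one hydrogen. Next along the ring comes C5, the stereocentre, with its methyl group and one hydrogen, and C5 is bonded to the ring oxygen O8. The C7-C6 double bond therefore stands right beside the carbon that bears the oxygen. C2 is the carbonyl carbon of the ester group, bonded to O8, to its own carbonyl oxygen and to the methylene carbon C3. C3 is bonded to C7 on its other side.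

On the right stand two molecules, the diene `[CH2:3]=[C:7](/[CH:6]=[CH:5]/C)C(C)C` and carbon dioxide, `O=[C:2]=[O:8]`. Reading across the arrow, two ring bonds must break: C3-C2, which joins the carbonyl carbon to the methylene carbon, and C5-O8, the bond from the ring oxygen to the carbon with the methyl group. C2 leaves with O8 and the carbonyl oxygen as carbon dioxide, and O8-C2 rises to a double bond. C3-C7 rises to a double bond, which turns the methylene carbon C3 into the terminal methylene of the diene. C6-C5 rises to a double bond, and C7-C6 drops to a single bond. The methyl group on C5 is drawn trans to C7 across the C6-C5 double bond, and the stereocentre at C5 is gone in the diene. The isopropyl group on C7 and the methyl group on C5 stay as they are. Every bond of the ring changes: two break, and the other four change order. How high is the barrier for this loss of carbon dioxide?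

Energies are electronic, at B3LYP-D3(BJ)/def2-SVP; the barrier is counted from the minimum at the reactant end of the path; each number in a solvent rests on single points at the gas-phase geometries and is set against the gas phase; 0.5 kcal/mol or less counts as about the same. The calculation gives this step a barrier of 32.9 kcal/mol in the gas phase. Acetonitrile lowers the barrier by 3.5 kcal/mol in the conductor-like model and lowers it by 2.6 kcal/mol in SMD. Toluene lowers the barrier by 1.7 kcal/mol in the conductor-like model and lowers it by 0.9 kcal/mol in SMD. Of the two solvents in the conductor-like model, acetonitrile gives the lower barrier, by 1.8 kcal/mol. By charge is meant the IAO charge. The labelled atoms are the ring atoms of the lactone as drawn, C2, C3, C5, C6, C7 and O8; at them C3-C2 and C5-O8 break, C3-C7, C6-C5 and O8-C2 gain double-bond character, and C7-C6 drops to a single bond. At the transition state the labelled atoms bear 0.22 e more charge, signs aside, than at the reactant end of the path. Of every 100 steps computed alike whose labelled atoms bear over 0.10 e more charge, signs aside, at the transition state, acetonitrile in the conductor-like model lowers the barrier in 64, leaves it about the same in 20 and raises it in 16: this step is one of the 64 with the lower barrier; in SMD acetonitrile lowers this step's barrier.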